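`C[C:9](=[C:3](N)N)/[C:6](C)=[CH:4]\C`

Two amino groups sit on C3, a methyl group sits on its double-bond partner C9, a second methyl group sits on the neighbouring C6, and C4, at the other end of the chain, carries one hydrogen and a third methyl group: `C[C:9](=[C:3](N)N)/[C:6](C)=[CH:4]\C>>C[C:9]1=[C:6](C)[CH:4](C)[C:3]1(N)N`. The bonds that change in this step: a carbon-carbon bond forms, a carbon-carbon single bond becomes a double bond and two carbon-carbon double bonds become single bonds; the members of its class, steps that start from one molecule, drawn from a public data set and recomputed here, share this pattern. The class takes in which changing bonds share an atom and leaves out all else in a structure; in size the members go up to 10 non-hydrogen atoms. The reactant is an open-chain diene with four carbons in its backbone. C3 and C9 share one double bond, C6 and C4 share the other, and a single bond links C9 to C6. C3 and C4 are the two ends of this diene, and the drawing has no bond between them in the reactant. C3-C4 forms between the two ends. C9-C6 rises to a double bond. C3-C9 drops to a single bond, and C6-C4 drops to a single bond as well. At the saddle point the reacting atoms form a ring of four atoms. The product is a cyclobutene: new in it is a four-membered carbon ring with one double bond, between C9 and C6, each of which bears a methyl group. C3 now bears two amino groups on a ring carbon with four single bonds, and C4 next to it bears one hydrogen and a methyl group. Measured from the minimum at the reactant end of the path, the two barriers share one level, B3LYP-D3(BJ)/def2-SVP in the gas phase, which also gave geometries and harmonic frequencies; in this class one molecule passes through the saddle point. A barrier with zero-point energy is the electronic barrier plus the change in the energy that vibrations retain at absolute zero. This step has an electronic barrier of 43.0 kcal/mol; with zero-point energy it stands at 41.1 kcal/mol: a correction of -1.9 kcal/mol. -1.3 kcal/mol is the median correction over 344 of the class's steps, and -1.8 kcal/mol to -0.8 kcal/mol holds four in five of them; the step told here lies under that range. An estimate for a further step of the class: its electronic barrier with 1.3 kcal/mol taken off, give or take 0.5 kcal/mol; at least four counted steps in five bear that out. For this step the median correction gives 41.7 kcal/mol, the computed barrier 41.1 kcal/mol: a gap of 0.6 kcal/mol, outside the margin.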